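What happens to the bonds in `CC(=O)[N-:5][N+:4](C)=[CH2:6].O=[N+]([O-])[CH:8]=[CH2:2]>>CC(=O)[N:5]1[N:4](C)[CH2:6][CH2:2][C@H:8]1[N+](=O)[O-]`, and how far does the barrier of this step depend on the kind of calculation?

As drawn, from left to right, this step is a 1,3-dipolar cycloaddition of an azomethine imine to an alkene.

Two bonds have to be made, C6-C2 and N5-C8. Two double bonds have to give way: C6-N4 drops to a single bond, and C2-C8 drops to a single bond. Now take the two molecules in turn.

One molecule, `[CH2:6]=[N+:4](C)[N-:5]C(C)=O`, has a chain of three reacting heavy atoms: C6, N4 and N5. C6 is a methylene end, doubly bonded to N4. N4 carries a methyl group and a formal positive charge. It is singly bonded to N5, which carries a formal negative charge and an acetyl group, attached through its carbonyl carbon.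

The other molecule, `[CH2:2]=[CH:8][N+](=O)[O-]`, is nitroethene. Its C2 is a methylene end with two hydrogens. Its C8 carries one hydrogen and the nitro group, attached through the nitro nitrogen.

The ends pair up like this: the methylene end C6 meets the methylene end C2, and the negatively charged N5 meets C8, the carbon with the nitro group.

The new bonds close a saturated five-membered ring of N5, N4, C6, C2 and C8. The formal charges on N4 and N5 are gone. N4 keeps its methyl group and N5 its acetyl group. C8, a stereocentre as drawn, bears the nitro group and one hydrogen, and C6 and C2 are now ring methylene groups.

Gas phase, electronic energies, barriers from the complex of the two partners; the geometries come from B3LYP-D3(BJ)/def2-SVP. This step's numbers are for its exo transition state, which lies above the endo one. The barriers here count from the complex to which the two molecules first bind: at B3LYP-D3(BJ)/def2-SVP it lies 5.9 kcal/mol below them, and from them the barrier would read -1.5 kcal/mol, a negative number. One caution: in a basis of this size each partner borrows the other's basis functions once the two are close, which lowers the complex and the transition state by a few kcal/mol against the separated molecules (basis-set superposition). This step's barrier reads 4.4 kcal/mol at B3LYP-D3(BJ)/def2-SVP and 8.6 kcal/mol at ωB97M-V/def2-TZVP, a move by +4.2 kcal/mol. In its class, 133 steps computed alike, the same change comes to +3.7 kcal/mol in the median and to between +2.5 kcal/mol and +4.4 kcal/mol in eight of ten: this step lies inside that span. Add the class's median to a barrier at B3LYP-D3(BJ)/def2-SVP: in eight of ten or more of these steps the sum lay within 1.2 kcal/mol of the barrier at ωB97M-V/def2-TZVP; on a next step of the class allow for as much. For this step the sum is 8.1 kcal/mol and the barrier at ωB97M-V/def2-TZVP 8.6 kcal/mol: 0.5 kcal/mol apart, within the allowance; without the median added the miss is 4.2 kcal/mol; this step is itself among the 133 steps counted.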